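Start at the reactant end of the path, and trust only what the drawing shows: two separate molecules. The drawing is `C=CC[N+:8](=[CH2:1])[O-:9].CC(=O)[C:4](C)=[CH2:2]>>C=CC[N:8]1[CH2:1][CH2:2][C@:4](C)(C(C)=O)[O:9]1`. The step drawn here, read from left to right, is a 1,3-dipolar cycloaddition of a nitrone to an alkene.

Check the left side atom by atom. In the one molecule N8 carries a formal positive charge and O9, bonded to it, a formal negative charge; N8 is joined to C1 by a double bond and also bears a three-carbon chain that ends in a double bond of its own. In the other molecule C2 and C4 are joined by a double bond, and C4 bears a methyl group and an acetyl group. Now the right side. C1-C2 and O9-C4 are new bonds, and N8, C1, C2, C4 and O9 make up a ring of five atoms. C1-N8 drops to a single bond, and C2-C4 drops to a single bond. The bond between N8 and O9 is drawn single on both sides. The transition state in the calculation is endo, with the carbonyl of the acetyl group s-cis to the C2-C4 double bond.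

Terms need fixing: what follows is electronic energy at B3LYP-D3(BJ)/def2-SVP in the gas phase, with each barrier counted from the complex of the two partners, wherever nothing else is named. Likewise for the bonds: by bond order is meant the Wiberg bond order in the IAO basis, by charge the IAO charge.

How far apart do C1 and C2 stand, and O9 and C4, near the reactant side? In the calculation, 2% into the stretch of the path in which the bonds change, the electronic energy at B3LYP-D3(BJ)/def2-SVP in the gas phase stands at 3.3 kcal/mol above the complex of the two partners; C1-C2 is 2.66 Å long (bond order 0.08), O9-C4 is 2.58 Å long (0.05).

Where does the transition state lie on that stretch? The transition state lies at 40% of the stretch of the path in which the bonds change. How high is it? The climb comes out as a barrier of 9.6 kcal/mol above the complex of the two partners, in electronic energy at B3LYP-D3(BJ)/def2-SVP in the gas phase. Beside that stands a barrier of 13.5 kcal/mol above the complex of the two partners, in electronic energy at ωB97M-V/def2-TZVP//B3LYP-D3(BJ)/def2-SVP in the gas phase.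

How far have the two forming bonds come there? The two forming bonds have made 35% of their change in bond order at the transition state, on average: by that measure (under 40% early, over 60% late) it is early; where it lies on the way, in per cent of the stretch, is another measure. Which of them, C1-C2 or O9-C4, has gone further? At the transition state, C1-C2 is further along than O9-C4. Do they change together along the path, or one after the other? Along the path C1-C2 changes before O9-C4. At which points is each bond half changed? C1-C2 is half changed at 42% of the stretch of the path in which the bonds change, and O9-C4 is half changed at 67% of that stretch. The path runs in one stage.

What do C1-C2 and O9-C4 look like where the stretch closes? 100% into the stretch of the path in which the bonds change, the electronic energy at B3LYP-D3(BJ)/def2-SVP in the gas phase stands at 15.7 kcal/mol below the complex of the two partners; C1-C2 is 1.55 Å long (bond order 0.97), O9-C4 is 1.56 Å long (0.83).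

The path goes on beyond the point at 100% of that stretch: the energy there is still 4.8 kcal/mol above the minimum at the product end of the path. The calculation gives a reaction energy of -20.5 kcal/mol between the minima at the two ends of the path, in electronic energy at B3LYP-D3(BJ)/def2-SVP in the gas phase.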